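`C[BH-:4](C)[O+:6]=[C:5]1CCCC1`

Two methyl groups and the hydrogen H4 sit on the boron atom B4 in the reaction `C[BH-:4](C)[O+:6]=[C:5]1CCCC1>>C[B:4](C)[O:6][CH:5]1CCCC1`, and B4 is also bonded to the oxygen O6. O6 is joined by a double bond to C5, a member of a five-membered ring of carbon atoms whose other four members are methylene groups; two of these methylene groups stand directly next to C5. The reactant is the Lewis adduct of dimethylborane and cyclopentanone, drawn with a formal negative charge on B4 and a formal positive charge on O6. H4 moves from boron to carbon: the B4-H4 bond breaks and the H4-C5 bond forms. In the same step, C5-O6 drops to a single bond. The product, cyclopentyl dimethylborinate, carries no formal charge, and C5 now bears the former H4. This reaction's class has a card (a summary in numbers, counted over reactions of one class), which rests on 44 reactions of our own computing; each is, as drawn, a hydride shift from boron to carbon in the Lewis adduct of a borane and a carbonyl compound; without exception they start from the adduct of formaldehyde, an aldehyde whose formyl group stands on a saturated carbon, methyl glyoxylate, or a ketone, and borane or dimethylborane, and have their barrier counted from that adduct, not from the free reactants. At ωB97M-V/def2-TZVP//B3LYP-D3(BJ)/def2-SVP in the gas phase, all energies are electronic; a barrier counts from the minimum at the reactant end of the path. From 11.0 kcal/mol to 14.8 kcal/mol run the middle eight tenths of the card's barriers; the median of all is 13.2 kcal/mol. On its own members, one left out at a time, the card's estimate errs by 1.1 kcal/mol on the mean and stays within two kcal/mol for 82% of them. Estimated from the other members alone, this reaction's barrier is 13.2 kcal/mol. 12.2 kcal/mol is the barrier from this reaction's own calculation. The range of eight in ten of the card's barriers has this one inside it. The estimate came out 1.0 kcal/mol too high, a miss about as large as the card's mean error of 1.1 kcal/mol. At the saddle point, in eight of ten of the card's reactions H4-C5 measures between 1.95 Å and 2.12 Å; the card's estimate is 2.06 Å, the calculated length 1.92 Å; in eight of ten of the card's reactions B4-H4 measures between 1.24 Å and 1.26 Å; the card's estimate is 1.24 Å, the calculated length 1.26 Å.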